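At the reactant end of the path, before any bond has started to change, two separate molecules are present: the pyrone `O=c1o[cH:1][c:9](Cl)[cH:3][cH:7]1` and the alkyne `CS[C:2]#[CH:4]`. The step that joins them is `O=c1o[cH:1][c:9](Cl)[cH:3][cH:7]1.CS[C:2]#[CH:4]>>CS[C:2]1=[CH:4][C@@H:1]2OC(=O)[C@H:7]1[CH:3]=[C:9]2Cl`. As drawn, from left to right, this step is a Diels-Alder reaction of a 2-pyrone with an alkyne.

The pyrone is a six-membered ring of one oxygen atom and five carbon atoms, and one of these carbon atoms is a carbonyl carbon bonded to the ring oxygen, giving a cyclic ester. As drawn, the four carbon atoms C1, C9, C3 and C7 make up the diene of the ring, with the double bonds C9-C1 and C7-C3 joined through the single bond C3-C9. C1 carries one hydrogen and is bonded to the ring oxygen. C7 carries one hydrogen and is bonded to the carbonyl carbon. C9 stands between C1 and C3 and bears the chlorine atom, while C3 bears one hydrogen. In the alkyne, C2-C4 is the triple bond. C4 is the terminal carbon and carries one hydrogen, and C2 carries the sulfur atom of a methylsulfanyl group.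

Two bonds form between the partners. C7-C2 forms between the pyrone carbon next to the carbonyl carbon and the alkyne carbon that bears sulfur. C1-C4 forms between the pyrone carbon on the ring oxygen and the terminal alkyne carbon. In the pyrone ring, C7-C3 drops to a single bond, C9-C1 drops to a single bond, and C3-C9 rises to a double bond. In the former alkyne, C2-C4 drops to a double bond. No connection between atoms is lost in this step.

The product `CS[C:2]1=[CH:4][C@@H:1]2OC(=O)[C@H:7]1[CH:3]=[C:9]2Cl` is a bridged structure. C1 and C7 are its bridgehead atoms, each carrying one hydrogen, and three bridges of two atoms each link them. One bridge is the ester unit of ring oxygen and carbonyl carbon. A second is C9 and C3, with the chlorine atom on C9, next to C1. The third is C4 and C2, with the methylsulfanyl group on C2, next to C7.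

At B3LYP-D3(BJ)/def2-SVP in the gas phase: electronic energies, counted from the complex of the two partners; a bond's progress is the share made of its change in Wiberg bond order between the path's two ends. The barrier comes to 21.6 kcal/mol, the reaction energy to -35.0 kcal/mol. The saddle point in numbers: C7-C2 3.17 Å (bond order 0.11) and C1-C4 1.85 Å (bond order 0.53). The 375 steps of its class, computed alike, have a median of 33% for how far the two forming bonds have come at the saddle point, and eight of ten lie between 31% and 34%; here it is 32% on the mean: this step lies at the lower edge of that span, within a point of its end. These steps split at their median reaction energy, -32.2 kcal/mol: the more downhill half has its saddle points at a median of 32%, the other half at 34%: in this class the bonds have come less far at the saddle points of the more downhill steps; this step is of the more downhill half. Three classes computed alike, in the order of their median reaction energies, each with that median and with the median of how far the bonds have come at its saddle points: an oxidation of a sulfoxide to a sulfone by a peracid, 47 steps: -64.1 kcal/mol, 24%; this step's class, 375 steps: -32.2 kcal/mol, 33%; a 1,2-shift of silicon from carbon to oxygen in an acylsilane, 56 steps: +31.7 kcal/mol, 53%. Within 2 points of the median of this step's class: there lie eight of ten or more of its steps, and so much a next step of the class has to allow for; less far the more downhill that next step is.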